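`CO[CH2:4][C@@H:5](C)[O:7][CH:6]=[O:3]`

On C4 sits a methoxy group, beside H4 and a second hydrogen; on the neighbouring C5, a stereocentre as drawn, sit a methyl group, one hydrogen and the ester oxygen O7: `CO[CH2:4][C@@H:5](C)[O:7][CH:6]=[O:3]>>CO/[CH:4]=[CH:5]\C.[O:7]=[CH:6][OH:3]`. The step drawn here, read from left to right, is an ester pyrolysis (syn elimination of an acid from a carboxylic or carbonic ester). The reactant `CO[CH2:4][C@@H:5](C)[O:7][CH:6]=[O:3]` is a formate ester: O7 joins C5 to the formyl carbon C6, and C6 carries the carbonyl oxygen O3. The product side holds two separate molecules. One is the enol ether `C/[CH:5]=[CH:4]\OC`, its methoxy and methyl groups drawn cis across C4-C5. The other is formic acid `[O:7]=[CH:6][OH:3]`. On the product side H4-O3 is a new bond, while H4-C4 and C5-O7 are gone: H4 passes from C4 to O3, and O7 leaves C5 with the formyl unit. C4-C5 rises to a double bond, O7-C6 rises to a double bond, and C6-O3 drops to a single bond.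

One set of geometries, optimised at B3LYP-D3(BJ)/def2-SVP, serves both levels; all energies are electronic energies in the gas phase; reaction energies are differences between the separate, relaxed molecules of the two sides. At B3LYP/def2-SVP this step's reaction energy is 13.3 kcal/mol; at B3LYP-D3(BJ)/def2-SVP it is 18.1 kcal/mol; the shift is +4.8 kcal/mol. For this class (220 counted steps), the shift has its median at +4.8 kcal/mol; +3.9 kcal/mol to +6.5 kcal/mol holds eight of ten; among those counted, this step lies inside that span. For a further step of this class, the estimate of the reaction energy at B3LYP-D3(BJ)/def2-SVP is the value at B3LYP/def2-SVP plus 4.8 kcal/mol, allowing 1.7 kcal/mol (how far that span reaches from its median); such a margin covers the move from one level to the other and says nothing of the error left at the second. Worked on this step, 13.3 kcal/mol plus 4.8 kcal/mol makes 18.1 kcal/mol: the value at B3LYP-D3(BJ)/def2-SVP, to the tenth.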